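A forecaster handed this step could see the structures, the bonds that change, the level and the medium. It saw no number of the calculation. The step as drawn is `CC(C)/[CH:4]=[S+:8]/[O-:9].C[C:6](C)=[CH:2]C(F)(F)F>>CC(C)[C@H:4]1[S:8][O:9][C:6](C)(C)[C@@H:2]1C(F)(F)F`. The step drawn here, read from left to right, is a 1,3-dipolar cycloaddition of a sulfine (a thiocarbonyl oxide) to an alkene. Partner A is `CC(C)/[CH:4]=[S+:8]/[O-:9]`, which bears C4, S8 and O9, and partner B is `C[C:6](C)=[CH:2]C(F)(F)F`, which bears C2 and C6.

In partner A, C4 carries the isopropyl group and is double-bonded to S8, which also bears O9. In partner B, C2 carries the trifluoromethyl group, C6 carries two methyl groups, and the two carbons are joined by a double bond. As drawn, C4-C2 and O9-C6 form, C4-S8 and C2-C6 drop to single bonds, and a ring of five atoms closes, running C4, S8, O9, C6, C2.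

The forecaster reasoned that the trifluoromethyl group would draw the nucleophilic carbon end of the dipole to C2, but this polarity is probably mistaken, since that group should make C6 the electrophilic carbon and a sulfine is usually more nucleophilic at oxygen. The forecaster judged that C2 would also be easy to approach. It expected O9 to have the harder task at C6, with its two methyl groups. The forecaster concluded that C4-C2 should be considerably more developed than O9-C6 at the transition state, and it guessed a length for each. On the barrier, the forecaster reasoned that the trifluoromethyl group should help by lowering the acceptor orbital of the alkene. It expected a cost from the methyl groups at C6 and from the loss of conjugation in the sulfine. The forecaster guessed a barrier from that balance. The forecaster judged that partly formed bonds and a partly pyramidalised dipole would make the transition state central.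

The geometry of the saddle point comes first. The optimised structure has a C4-C2 distance of 2.28 Å at the transition state. The forecast of 2.20 Å for C4-C2 was 0.08 Å too short, which counts as a hit. On the carbon-oxygen side, the calculation finds an O9-C6 distance of 2.17 Å. The forecast of 2.50 Å for O9-C6 was 0.33 Å too long. The path ends in the ring with a C4-C2 distance of 1.54 Å at the product end of the path and an O9-C6 distance of 1.45 Å.

The next question is how far the bonds have come. Charges are IAO charges and bond orders are Wiberg bond orders in the IAO basis, at B3LYP-D3(BJ)/def2-SVP. The two forming bonds show a C4-C2 bond order of 0.36 at the transition state and an O9-C6 bond order of 0.29. The other three bonds in play show a C4-S8 bond order of 1.34, a C2-C6 bond order of 1.44 and an S8-O9 bond order of 1.13. Measured against the whole change, C4-C2 stands at 36% of its change in bond order, and O9-C6 stands at 32% of its change in bond order. The two forming bonds have made 34% of their change in bond order on average. The blind forecast that the transition state would be central does not hold: the saddle point is early. Read along the whole path, the path runs in one stage, and along the path C4-C2 and O9-C6 change together.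

The frontier orbitals of the separate partners come next. Partner A has the HOMO of partner A at -6.7 eV at B3LYP-D3(BJ)/def2-SVP and the LUMO of partner A at -1.9 eV at B3LYP-D3(BJ)/def2-SVP. Partner B has the HOMO of partner B at -7.5 eV at B3LYP-D3(BJ)/def2-SVP and the LUMO of partner B at -0.6 eV at B3LYP-D3(BJ)/def2-SVP. The gap from the HOMO of partner A to the LUMO of partner B at B3LYP-D3(BJ)/def2-SVP, 6.1 eV, is larger than the gap from the HOMO of partner B to the LUMO of partner A at B3LYP-D3(BJ)/def2-SVP, 5.5 eV. Between the two partners at the saddle point, partner B has given up 0.05 e of charge at the transition state, and partner A has taken up 0.05 e of charge at the transition state.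

Energies remain. Unless something else is named, an energy here is an electronic energy at M06-2X/def2-TZVP on geometries from B3LYP-D3(BJ)/def2-SVP in the gas phase, and a barrier is counted from the separated molecules. For the whole step, the calculation has a reaction energy in electronic energy between the separate, relaxed molecules of the two sides at M06-2X/def2-TZVP//B3LYP-D3(BJ)/def2-SVP in the gas phase that comes to -38.8 kcal/mol. The energy of the saddle point can be split into what each partner pays for its shape and what the two receive from their contact. The 13.5 kcal/mol of electronic energy to distort partner A, the 10.5 kcal/mol of electronic energy to distort partner B and the electronic interaction energy of -20.3 kcal/mol between them add up to the barrier of 3.7 kcal/mol in electronic energy above the separated molecules at B3LYP-D3(BJ)/def2-SVP in the gas phase. Last comes a barrier in electronic energy above the separated molecules at M06-2X/def2-TZVP//B3LYP-D3(BJ)/def2-SVP in the gas phase that comes to 16.7 kcal/mol. The blind forecast of 19.0 kcal/mol for the barrier in electronic energy above the separated molecules at M06-2X/def2-TZVP//B3LYP-D3(BJ)/def2-SVP in the gas phase was 2.3 kcal/mol too high.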